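Every group on or next to the reacting atoms of this step is there to see in the drawing `C[C:8](=O)[CH:6](C)/[CH:9]=[CH:2]\C>>C[C:8](=O)[CH:9]1[CH:2](C)[CH:6]1C`. Steps of two public data sets, computed anew, with the same pattern of forming, breaking and order-changing bonds between the same elements make up its class.

The starting material is an open-chain ketone with one carbon-carbon double bond. C8 is its carbonyl carbon: it bears the oxygen and a methyl group, and its third neighbour is C6. C6 is a saturated carbon with one hydrogen and a methyl group, and it links the acetyl group to the double bond. That double bond joins C9 and C2. C9 carries one hydrogen and is bonded to C6; C2 carries one hydrogen and a methyl group. The double bond is drawn cis, with the methyl group on C2 and C6 on the same side. No heteroatom stands on C6, C9 or C2, and the one oxygen in the molecule stays on C8 through the whole step.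

Two bonds form and one breaks. C6-C8 breaks, so the acetyl group leaves C6. C9-C8 forms, and the acetyl group now stands on C9. C2-C6 forms, and C9-C2 drops to a single bond. At the saddle point the reacting atoms C8, C6, C2 and C9 form a ring of four atoms.

The product is a cyclopropane, with a new ring of three carbons, C9, C2 and C6. C9 bears the acetyl group, C2 and C6 bear a methyl group each, and each of the three keeps one hydrogen.

Electronic energies in the gas phase, barriers from the minimum at the reactant end of the path; both levels on geometries from B3LYP-D3(BJ)/def2-SVP. At M06-2X/def2-TZVP this step's barrier is 78.1 kcal/mol, at ωB97M-V/def2-TZVP 79.8 kcal/mol: a move by +1.7 kcal/mol. In its class, 256 steps computed alike, the same change comes to +0.8 kcal/mol in the median and to between -0.4 kcal/mol and +2.1 kcal/mol in eight of ten: this step lies inside that span. A next step of this class computed alike: its barrier at M06-2X/def2-TZVP plus the class's median, give or take 1.3 kcal/mol, is what to expect at ωB97M-V/def2-TZVP: it held in eight of ten or more of these steps. On this step itself 78.1 kcal/mol with the median added gives 78.9 kcal/mol, 0.9 kcal/mol from the 79.8 kcal/mol at ωB97M-V/def2-TZVP: within that allowance; with nothing added the two barriers lie 1.7 kcal/mol apart; this step is one of the 256 steps counted.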